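Read as drawn, `COc1cccc([C@@H:5]2[CH:1]=[CH:4][CH2:9]2)c1>>COc1cccc(/[CH:5]=[CH:1]/[CH:4]=[CH2:9])c1` carries one substituent on its reacting atoms: a benzene ring on C5, with a methoxy group meta to the point of attachment. As drawn, from left to right, this step is an electrocyclic ring opening of a cyclobutene.

The reactant has a four-membered carbocycle made up of C5, C1, C4 and C9, and the ring's one double bond lies between C1 and C4. C5 is the substituted ring carbon. It bears the methoxyphenyl group and one hydrogen, and it is a stereocentre as drawn. Its ring neighbours are the alkene carbon C1 and the methylene carbon C9. C1 and C4 each bear one hydrogen, C9 bears two, and nothing but hydrogen sits on these three atoms beyond the ring bonds. The methoxy group stands two bonds away from the ipso carbon along the benzene ring, and no bond of that ring or of the methoxy group is among those that change.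

The sigma bond that opens the ring joins the substituted carbon to the methylene carbon: C5-C9 breaks. In the same step C5-C1 rises to a double bond, C4-C9 rises to a double bond, and C1-C4 drops to a single bond. The product is an open-chain diene with two new double bonds. C5 has lost its stereocentre and now bears the methoxyphenyl group trans to C4 across C5-C1, and C9 is a methylene end on C4.

Counted from the reactant at its lowest located minimum: electronic energies, gas phase, geometries from B3LYP-D3(BJ)/def2-SVP throughout. This step's barrier reads 30.4 kcal/mol at M06-2X/def2-TZVP and 31.3 kcal/mol at ωB97M-V/def2-TZVP, a move by +0.9 kcal/mol. In its class, 208 steps computed alike, the same change comes to +0.3 kcal/mol in the median and to between 0.0 kcal/mol and +0.9 kcal/mol in eight of ten: this step lies at the upper edge of that span. The class's median move, +0.3 kcal/mol, is small: what counts on a next step of this class computed alike is the allowance: the barrier at M06-2X/def2-TZVP with the median added came within 0.6 kcal/mol of the barrier at ωB97M-V/def2-TZVP in eight of ten or more of these steps. Held against this step: the sum, 30.7 kcal/mol, lies 0.6 kcal/mol from the barrier at ωB97M-V/def2-TZVP, 31.3 kcal/mol: inside the allowance.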